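`c1coc([CH:5]=[CH2:10])n1.O=[N+]([O-])c1ccc([C:3](=[O:6])[O:9][OH:2])cc1`

Three bonds have to form, C10-O2, C5-O2 and H2-O6, and two have to break, O2-H2 and O2-O9. The step as drawn is `c1coc([CH:5]=[CH2:10])n1.O=[N+]([O-])c1ccc([C:3](=[O:6])[O:9][OH:2])cc1>>c1coc([C@@H:5]2[CH2:10][O:2]2)n1.O=[N+]([O-])c1ccc([C:3]([OH:6])=[O:9])cc1`. The step drawn here, read from left to right, is an epoxidation of an alkene by a peracid (the Prilezhaev reaction).

On the left stand two molecules. `[CH2:10]=[CH:5]c1ncco1` carries a vinyl group on the ring carbon between the ring oxygen and the ring nitrogen, with C5 joined to that carbon and C10 at the methylene end. `[O:6]=[C:3]([O:9][OH:2])c1ccc([N+](=O)[O-])cc1` is the peracid: C3 holds O6 as its carbonyl oxygen and is joined to O9, O9 is joined to O2, and O2 carries H2, while the benzene ring bears a nitro group. On the right stand `c1coc([C@@H:5]2[CH2:10][O:2]2)n1` and `[O:9]=[C:3]([OH:6])c1ccc([N+](=O)[O-])cc1`. There O2 is joined to both alkene carbons, C5 and C10, and the former H2 is bonded to O6. C10-C5 drops to a single bond, C3-O6 drops to a single bond, and O9-C3 rises to a double bond.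

To follow the path, two conventions are needed. The level is B3LYP-D3(BJ)/def2-SVP in the gas phase, the energies are given in electronic energy and a barrier is counted from the complex of the two partners, unless something else is named. By bond order is meant the Wiberg bond order in the IAO basis, by charge the IAO charge. The bonds to look at are those of O2, with H2-O6 beside them: once 26% of the stretch of the path in which the bonds change lies behind, the electronic energy at B3LYP-D3(BJ)/def2-SVP in the gas phase has come to 22.3 kcal/mol above the complex of the two partners; C10-O2 measures 1.98 Å (bond order 0.32), C5-O2 measures 2.35 Å (0.17), H2-O6 measures 1.69 Å (0.12), O2-H2 measures 1.00 Å (0.73), O2-O9 measures 1.76 Å (0.59).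

Where does the transition state lie? The transition state lies at 30% of the stretch of the path in which the bonds change.

How high is it? The calculation finds a barrier of 22.5 kcal/mol at B3LYP-D3(BJ)/def2-SVP in the gas phase, in electronic energy, above the complex of the two partners. Beside it stands a barrier of 32.0 kcal/mol at ωB97M-V/def2-TZVP//B3LYP-D3(BJ)/def2-SVP in the gas phase, in electronic energy, above the complex of the two partners.

How far have the forming and breaking bonds come at that point, on the whole? The several forming and breaking bonds have made 25% of their change in bond order at the transition state, on average: by that measure (under 40% early, over 60% late) it is early; where it lies on the way, in per cent of the stretch, is another measure.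

Which of the two new bonds to the alkene carbons has come further there? C10-O2 is further along than C5-O2 at the transition state.

And what of O2-O9, the bond that has to break? At the transition state, O2-O9 and C10-O2 are about equally far along, and O2-O9 is further along than O2-H2 at the transition state.

Do the bonds change together or one after the other? Along the path O2-H2 lags behind O2-O9, and along the path C5-O2 lags behind C10-O2. Along the path H2-O6 and O2-H2 change together. Along the path the bonds change in one stage. On the stretch itself, O2-O9 has made half of its change by 32% of the stretch of the path in which the bonds change, and C5-O2 has made half of its change by 74% of that stretch.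

And where do C5-O2 and O2-H2 stand further on? Once 75% of the stretch of the path in which the bonds change lies behind, the electronic energy at B3LYP-D3(BJ)/def2-SVP in the gas phase has come to 3.0 kcal/mol above the complex of the two partners; C10-O2 measures 1.44 Å (bond order 0.90), C5-O2 measures 1.94 Å (0.46), H2-O6 measures 1.51 Å (0.26), O2-H2 measures 1.09 Å (0.58), O2-O9 measures 2.25 Å (0.09). At 75% of that stretch the path is not yet at its end: the energy there lies 51.3 kcal/mol above the minimum at the product end of the path. The step comes out with a reaction energy of -48.3 kcal/mol at B3LYP-D3(BJ)/def2-SVP in the gas phase, in electronic energy, between the minima at the two ends of the path.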